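The forecaster could see the two structures, the bonds that change, the level and the medium, and it could see no number from the calculation. The step, with its reacting atoms labelled, is `FC(F)(F)/[C:8]([C:3](F)=[CH2:6])=[CH:4]/[CH3:9]>>FC(F)(F)/[C:8](=[C:3](\F)[CH3:6])[CH:4]=[CH2:9]`. The step drawn here, read from left to right, is a [1,5]-sigmatropic hydrogen shift.

Start with the drawing. The reactant carries a chain of five carbons, C9, C4, C8, C3 and C6, with the methyl carbon C9 at one end and the methylene end C6 at the other. C4 and C8 share a double bond, and so do C3 and C6. C8 holds the trifluoromethyl group, C3 holds a fluorine, and C4 holds one hydrogen. H9 sits on C9 in the reactant and on C6 in the product, so C6 has become the methyl carbon and C9 the methylene end. H9-C9 breaks and H9-C6 forms. In the drawing C9-C4 rises to a double bond and C8-C3 rises to a double bond, while C4-C8 drops to a single bond and C3-C6 drops to a single bond. The fluorine and the trifluoromethyl group end up on the two carbons of the inner double bond of the product.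

The forecaster reasoned that the chain would have to bend round into a cyclic arrangement. H9 would have to cross between two carbons not bonded to each other. The forecaster concluded that these two demands would give the step its barrier. The substituents should matter only a little. The fluorine on C3 was thought to make C6 slightly more willing to take the hydrogen. The trifluoromethyl group on C8 should pull electron density out of the diene and push the barrier up a little. The forecaster argued that both ends of the chain would carry comparable substitution. The step should therefore be close to balanced in energy. A balanced step was expected to have a central transition state, with the two partial carbon-hydrogen bonds stretched to a similar degree. The forecaster guessed that the forming bond H9-C6 would be slightly longer than the breaking bond H9-C9.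

Now the optimised structures, beginning with the bond that goes. H9 starts out with an H9-C9 distance of 1.10 Å at the reactant end of the path, and the path then reaches an H9-C9 distance of 1.44 Å at the transition state. The forecast of 1.42 Å for H9-C9 is 0.02 Å shorter than the calculated value and counts as a hit. The bond that arrives can be read from the other side, with an H9-C6 distance of 1.10 Å at the product end of the path, and the path back up then reaches an H9-C6 distance of 1.44 Å at the transition state. The forecast of 1.45 Å for H9-C6 is 0.01 Å longer than the calculated value and counts as a hit.

The next thing to ask is how the bonding is shared out along the ring of atoms in motion. Charges are IAO charges and bond orders are Wiberg bond orders in the IAO basis, at B3LYP-D3(BJ)/def2-SVP. The two partial bonds to H9 show a bond order of 0.46 for H9-C6 at the transition state and a bond order of 0.46 for H9-C9. Along the carbon chain, one pair of bonds shows a bond order of 1.39 for C9-C4 and a bond order of 1.35 for C8-C3. The other pair shows a bond order of 1.43 for C4-C8 and a bond order of 1.37 for C3-C6.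

How far has each carbon-hydrogen bond come by then? H9-C6 has covered 48% of the way to its product bond order, and H9-C9 has covered 52% of the way to its product bond order. The two forming and breaking bonds have made 50% of their change in bond order on average, with a synchronicity of 0.96 at the transition state. The blind forecast that the transition state would be central holds: the transition state is central. H9-C9 and H9-C6 are about equally far along at the transition state, and along the path H9-C9 and H9-C6 change together. H9-C6 at the transition state, 1.44 Å, and H9-C9, 1.44 Å, are about the same. The path has a single stage.

What happens to the charge on the travelling hydrogen? The calculation has 0.15 e on H9 at the reactant end of the path and 0.16 e on H9 at the transition state. The carbon it leaves carries -0.39 e on C9 at the reactant end of the path and -0.36 e on C9 at the transition state.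

What remains is the energy. The setting, unless another is named: electronic energy, ωB97M-V/def2-TZVP//B3LYP-D3(BJ)/def2-SVP, the gas phase, with a barrier measured from the minimum at the reactant end of the path. The two ends of the step are separated by a reaction energy of 0.4 kcal/mol at ωB97M-V/def2-TZVP//B3LYP-D3(BJ)/def2-SVP in the gas phase, in electronic energy, between the minima at the two ends of the path. And how high is the climb between them? Keeping the structures of the saddle point and of the minima on both sides as B3LYP-D3(BJ)/def2-SVP gave them, the barrier in electronic energy above the minimum at the reactant end of the path in the gas phase is 34.0 kcal/mol at B3LYP-D3(BJ)/def2-SVP, 36.2 kcal/mol at B3LYP/6-31G(d), 35.3 kcal/mol at B3LYP-D3(BJ)/def2-TZVP, 36.4 kcal/mol at ωB97X-D/def2-SVP and 38.0 kcal/mol at ωB97M-V/def2-TZVP. The blind forecast of 35.0 kcal/mol for the barrier in electronic energy above the minimum at the reactant end of the path at ωB97M-V/def2-TZVP//B3LYP-D3(BJ)/def2-SVP in the gas phase lies 3.0 kcal/mol under the calculated value.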